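The bonds to make in `c1coc(-[c:11]2[n:2][n:7][cH:1][n:6][n:4]2)c1.C[C:9]#[CH:3]>>C[C:9]1=[CH:3][C@H:1]2[N:7]=[N:2][C@:11]1(c1ccco1)[N:4]=[N:6]2` are C11-C9 and C1-C3, and no bond has to break outright.

The step drawn here, read from left to right, is a Diels-Alder reaction of an azine with an alkyne.

The azine is a six-membered ring of four nitrogens and two carbons, with the nitrogens in two adjacent pairs, N2-N7 and N4-N6. Its carbons, C11 and C1, stand opposite each other across the ring. C11 carries a furan ring, joined through the furan carbon next to the oxygen, and C1 carries a hydrogen. The alkyne is propyne: C9 carries the methyl group and C3 carries a hydrogen. Its two carbons span the azine ring from one of these corners to the other.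

C9-C3 drops to a double bond. In the azine ring, C11-N2, C11-N4, N6-C1 and N7-C1 each drop to a single bond, while N2-N7 and N4-N6 each rise to a double bond.

New in the product is a bridged bicycle with C11 and C1 as its bridgeheads, linked by three two-atom bridges. C11 now bears the furan ring, N2, N4 and C9; C1 bears its hydrogen, N6, N7 and C3. On the carbon bridge, C9 bears the methyl group and C3 its hydrogen.

The class here is one where two molecules meet at the saddle point; the barriers stand above the separated molecules, and B3LYP-D3(BJ)/def2-SVP supplied energies, geometries and harmonic frequencies, for ideal gases at 298.15 K, 1 atm each. To reach a free energy of activation the electronic barrier is corrected for zero-point energy, for thermal enthalpy and, through minus the temperature times its change, for entropy. A correction of +13.3 kcal/mol leads from this step's barrier of 13.4 kcal/mol in electronic energy to 26.7 kcal/mol in free energy. By itself the entropy term is +13.0 kcal/mol: two molecules that moved freely are one unit at the saddle point, and that motion is now vibration. Counted over 182 of the class's steps, the correction has a median of +14.5 kcal/mol; the middle four fifths reach from +12.5 kcal/mol to +16.4 kcal/mol; the step told here lies inside that range. Once 14.5 kcal/mol was added, the electronic barrier came within the margin, 2.0 kcal/mol, of the barrier in free energy in at least four of five counted steps; estimate a further step likewise. On this step the rule predicts 27.9 kcal/mol, the calculation finds 26.7 kcal/mol, 1.2 kcal/mol away, inside the margin.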